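Student: What does "the barrier" mean for this reaction, when one saddle point can be quoted as several different numbers?

Tutor: Look first at which groups stand on the reacting atoms in `F/[CH:5]=[CH:3]/[CH2:4][Si:6](F)(F)F>>F[C@H:5]([CH:3]=[CH2:4])[Si:6](F)(F)F`. On the left, C4 is a methylene carbon that carries the silicon atom Si6, and Si6 bears three fluorines. C4 is joined to C3, and C3 is double-bonded to C5, which carries one fluorine and one hydrogen. On the right, Si6 is bonded to C5, the carbon that still has its fluorine, and the double bond now joins C3 and C4. The step drawn here, read from left to right, is a 1,3-silyl shift of an allylsilane. Si6-C5 forms and Si6-C4 breaks. C4-C3 rises to a double bond, and C3-C5 drops to a single bond.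

One saddle point lies between these two ends. How high is it? From which starting point is the climb counted? And how far does the number move when the energy is taken at another level on the same geometries?

We need a convention before any figure: unless something else is named, an energy here is an electronic energy at ωB97M-V/def2-TZVP on geometries from B3LYP-D3(BJ)/def2-SVP in the gas phase, and a barrier is counted from the reactant at its lowest located minimum. On that count, the step carries a barrier of 53.2 kcal/mol in electronic energy above the reactant at its lowest located minimum at ωB97M-V/def2-TZVP//B3LYP-D3(BJ)/def2-SVP in the gas phase.

Now the starting point. The step begins from one molecule, and the path itself has a minimum at its reactant end, which is a starting point of its own. Counted from there, the calculation has a barrier of 53.2 kcal/mol in electronic energy above the minimum at the reactant end of the path at ωB97M-V/def2-TZVP//B3LYP-D3(BJ)/def2-SVP in the gas phase.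

Next, keep the geometries and change the level: on the geometries optimised at B3LYP-D3(BJ)/def2-SVP, the saddle point's and those of the minima on both sides, the barrier in electronic energy above the reactant at its lowest located minimum in the gas phase comes to 53.6 kcal/mol at B3LYP-D3(BJ)/def2-SVP, 55.0 kcal/mol at B3LYP/6-31G(d), 52.7 kcal/mol at M06-2X/6-311+G(d,p), 55.0 kcal/mol at ωB97X-D/6-311+G(d,p) and 53.2 kcal/mol at ωB97M-V/def2-TZVP. Each of these can be read against the level on which the geometries were optimised, one comparison at a time. Set against B3LYP-D3(BJ)/def2-SVP, B3LYP/6-31G(d)//B3LYP-D3(BJ)/def2-SVP raises the barrier, counted from the reactant at its lowest located minimum, by 1.4 kcal/mol, both in electronic energy in the gas phase. Then, set against B3LYP-D3(BJ)/def2-SVP, M06-2X/6-311+G(d,p)//B3LYP-D3(BJ)/def2-SVP moves the barrier, counted from the reactant at its lowest located minimum, by 0.9 kcal/mol, which counts as about the same, both in electronic energy in the gas phase. And set against B3LYP-D3(BJ)/def2-SVP, ωB97X-D/6-311+G(d,p)//B3LYP-D3(BJ)/def2-SVP raises the barrier, counted from the reactant at its lowest located minimum, by 1.4 kcal/mol, both in electronic energy in the gas phase.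

Where does the step lead? The path has a reaction energy of 9.3 kcal/mol in electronic energy between the minima at the two ends of the path at B3LYP-D3(BJ)/def2-SVP in the gas phase. The step has a reaction energy of 8.7 kcal/mol in electronic energy between the minima at the two ends of the path at ωB97M-V/def2-TZVP//B3LYP-D3(BJ)/def2-SVP in the gas phase.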